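On the reacting atoms of `N#[C:5][CH2:6]/[C:2](N)=[N:7]/N>>N#[C:5][N:7](N)[C:2](N)=[CH2:6]` sit a cyano group on C6 and amino groups on C2 and N7. Sorted by what happens to the bonds, this step stands with steps that start from one molecule, from a public data set, recomputed at one level, in which likewise a carbon-nitrogen bond forms, a carbon-carbon bond breaks, a carbon-carbon single bond becomes a double bond and a carbon-nitrogen double bond becomes a single bond. In the steps of one class the same bonds change and the same ones share an atom; the members have at most 10 non-hydrogen atoms. The reactant `N#[C:5][CH2:6]/[C:2](N)=[N:7]/N` is one open chain: C5, the carbon of the cyano group, is joined to the methylene carbon C6, C6 to C2, and C2 by a drawn double bond to N7, so C5 and N7 stand three bonds apart. C2 carries its amino group beside that double bond, and the amino group on N7 makes a nitrogen-nitrogen single bond. C6 carries two hydrogens and has carbon on both sides. The new bond N7-C5 forms between the cyano carbon and the nitrogen at the other end of the chain, and C6-C5 breaks in the same step. C6-C2 rises to a double bond, and C2-N7 drops to a single bond. At the saddle point, C5, C6, C2 and N7 form a ring of four atoms. In the product `[CH2:6]=[C:2](N)[N:7](N)[C:5]#N`, N7 bears the cyano group, its amino group and C2, while C2 bears its amino group and the double bond to the methylene end C6. One level throughout, B3LYP-D3(BJ)/def2-SVP, gas phase, geometries and harmonic frequencies included; in this class one molecule passes through the saddle point; each barrier is taken from the minimum at the reactant end of the path. No vibration is ever at rest; what all of them keep at absolute zero is the zero-point energy, and its change enters the barrier. The electronic barrier of this step, 55.9 kcal/mol, becomes 54.3 kcal/mol with zero-point energy: the correction amounts to -1.6 kcal/mol. Counted over 281 of the class's steps, the correction has a median of -2.1 kcal/mol; the middle four fifths reach from -3.2 kcal/mol to -1.4 kcal/mol; the step told here lies inside that range. Taking 2.1 kcal/mol off the electronic barrier of each of these steps gave the one with zero-point energy to within 1.1 kcal/mol in at least four cases in five: the margin to keep. 55.9 kcal/mol less 2.1 kcal/mol leaves 53.8 kcal/mol; computed: 54.3 kcal/mol; the gap, 0.5 kcal/mol, lies inside the margin.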